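`N[c:5]1[c:2]([NH2:6])[c:1]1=[NH:3]`

Three carbons, C1, C2 and C5, make up the ring in which everything happens. In the starting material `N[c:5]1[c:2]([NH2:6])[c:1]1=[NH:3]` they form a three-membered carbocycle. C1 carries the imine nitrogen N3 outside the ring, C2 carries the amino nitrogen N6, and C5 carries an amino group of its own. The product `N[C:5]([C-:2]=[NH2+:6])=[C:1]=[NH:3]` is an open chain. One ring bond is gone: C2-C1 breaks. C5 stays joined to both of its old neighbours and becomes the middle of the chain. On the C1 side the drawing now has two double bonds meeting at C1. On the C2 side the drawing puts a negative formal charge on C2 and a positive one on N6, and C2-N6 rises to a double bond. At the saddle point the reacting atoms form a ring of three atoms.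

The saddle point and the minima on both sides of it were optimised at B3LYP-D3(BJ)/def2-SVP in the gas phase. Each of the other levels is a single point on those structures. For somebody who wants to quote a barrier for this ring opening, three questions are open. How much of the number belongs to the dispersion term? What happens to it when the level is changed? And how high is the climb at each level?

A word on bookkeeping comes before any energy: what follows is electronic energy at B3LYP-D3(BJ)/def2-SVP in the gas phase wherever nothing else is named, with each barrier counted from the minimum at the reactant end of the path.

Take the dispersion term to begin with: at B3LYP-D3(BJ)/def2-SVP, in electronic energy, the D3(BJ) dispersion term moves the barrier, counted from the minimum at the reactant end of the path, by 0.5 kcal/mol, which counts as about the same. Next comes the step to the other level, and here, in electronic energy in the gas phase, the change from B3LYP-D3(BJ)/def2-SVP to M06-2X/def2-TZVP//B3LYP-D3(BJ)/def2-SVP raises the barrier, counted from the minimum at the reactant end of the path, by 2.9 kcal/mol.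

With the shifts in hand, the barriers themselves can be set side by side for this one bond cleavage: with the saddle point and the minima on both sides kept as optimised at B3LYP-D3(BJ)/def2-SVP, the barrier in electronic energy above the minimum at the reactant end of the path in the gas phase comes to 29.1 kcal/mol at B3LYP-D3(BJ)/def2-SVP, 29.6 kcal/mol at B3LYP/def2-SVP and 32.0 kcal/mol at M06-2X/def2-TZVP.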